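`C[N-:1][N+:7]#[C:8]C(F)(F)F.N#C[C:9](C#N)=[CH2:6]`

Notes to self, groups on the reacting atoms to begin with: a methyl group on N1, a trifluoromethyl group on C8, two cyano groups on C9, and at C6 two hydrogens, a methylene end. The whole step is drawn as `C[N-:1][N+:7]#[C:8]C(F)(F)F.N#C[C:9](C#N)=[CH2:6]>>C[N:1]1[N:7]=[C:8](C(F)(F)F)[CH2:6][C:9]1(C#N)C#N`. The step drawn here, read from left to right, is a 1,3-dipolar cycloaddition of a nitrile imine to an alkene.

On the left stands the nitrile imine `C[N-:1][N+:7]#[C:8]C(F)(F)F`, a chain of N1, N7 and C8 with a formal negative charge on N1, a formal positive charge on N7 and a carbon-nitrogen triple bond. Its partner, the alkene `N#C[C:9](C#N)=[CH2:6]`, is neutral, and its double bond is C6-C9. On the right stands one neutral molecule, `C[N:1]1[N:7]=[C:8](C(F)(F)F)[CH2:6][C:9]1(C#N)C#N`, which holds a five-membered ring.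

Two bonds are new on the product side. C8-C6 forms between the carbon with the trifluoromethyl group and the methylene end of the alkene. N1-C9 forms between the nitrogen with the methyl group and the carbon with the two cyano groups. Nothing is drawn as breaking outright. C6-C9 drops to a single bond. The carbon-nitrogen triple bond of the nitrile imine becomes a double bond inside the ring. The formal charges on N1 and N7 are gone from the drawing.

In this class two molecules become one; each reaction energy is the difference between the separate, relaxed molecules of the two sides: what the product side has, less what the reactant side has; everything here is at B3LYP-D3(BJ)/def2-SVP in the gas phase, the geometries and harmonic frequencies too. A correction of +3.9 kcal/mol leads from this step's reaction energy of -61.0 kcal/mol in electronic energy to -57.1 kcal/mol with zero-point energy. Zero-point energy is what vibrations hold even at absolute zero; where two molecules join, part of their translation and rotation turns into new vibrations, which add to the product side's zero-point energy. Whatever the class, over 22,029 computed steps in which two molecules become one, the largest with 28 non-hydrogen atoms, the middle one of the corrections is +4.5 kcal/mol; four in five stay between +3.4 kcal/mol and +5.6 kcal/mol; for a similar step of a class not counted here: add 4.5 kcal/mol to its electronic reaction energy; margin 1.1 kcal/mol. That count is mostly of cycloadditions, though, and a whole class of any kind can lie outside its margin. Counting this class alone, 324 steps give a median correction of +5.7 kcal/mol, four in five between +4.5 kcal/mol and +6.3 kcal/mol; this step's own correction lies under that range. To estimate the reaction energy with zero-point energy of a further step of this class, add 5.7 kcal/mol to its electronic reaction energy and allow 1.2 kcal/mol, as far as that range reaches from the median; such a margin covers the correction alone and says nothing of how accurate either reaction energy is. Worked on this step, the rule by the count of molecules gives -56.5 kcal/mol; computed: -57.1 kcal/mol; 0.6 kcal/mol apart, inside the count's margin of 1.1 kcal/mol. By the class's rule the estimate is -61.0 kcal/mol plus 5.7 kcal/mol, or -55.3 kcal/mol: a gap of 1.8 kcal/mol to the computed -57.1 kcal/mol, outside that rule's margin of 1.2 kcal/mol; of the two the rule by the count of molecules lands nearer.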